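`CC[CH:9]=[N+:3]=[N-:6].CC(C)[C:2]#[CH:5]`

An ethyl group and one hydrogen sit on C9, the carbon end of diazopropane, `CC[CH:9]=[N+:3]=[N-:6]`, where C9 is double-bonded to the positively charged N3 and N3 is bonded in turn to the negatively charged terminal N6. Neither N3 nor N6 carries a group. In isopropylacetylene, `CC(C)[C:2]#[CH:5]`, the triple bond joins C2, which carries the isopropyl group, to C5, which carries one hydrogen. Two bonds form between the molecules: C9-C5 joins the diazo carbon to the hydrogen-bearing carbon of the triple bond, and N6-C2 joins the terminal nitrogen to the isopropyl-bearing carbon. In the same step the C9-N3 double bond drops to a single bond, and C5-C2 goes from a triple to a double bond. The product, `CC[C@H:9]1[N:3]=[N:6][C:2](C(C)C)=[CH:5]1`, holds a new ring of five atoms: C9, N3, N6, C2 and C5. N3 and N6 carry no formal charge now, C2 and C5 are the doubly bonded carbons of the ring, and C9 is a ring carbon with four single bonds, a stereocentre as drawn.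

48 reactions that we have computed ourselves make up a card (a summary in numbers, counted over reactions of one class) of this reaction's class: each is, as drawn, a 1,3-dipolar cycloaddition of a diazo compound to an alkyne; all of them pair a diazo compound with a terminal alkyne; for each the path counted is the one that bonds the substituted carbon of the alkyne to the nitrogen end of the dipole. The card's reactions differ from one another in the group on the diazo carbon and the group on the triple bond; in all else that is drawn they are alike. A barrier counts from the separated molecules; all energies are electronic, at ωB97M-V/def2-TZVP//B3LYP-D3(BJ)/def2-SVP in the gas phase. The card's barriers have a median of 15.1 kcal/mol; eight of ten lie between 11.1 kcal/mol and 18.4 kcal/mol. As an estimate for a member left out, the median of the others has a mean absolute error of 2.2 kcal/mol; for 44% of the members it lies within two kcal/mol. Estimated from the other members alone, this reaction's barrier is 15.2 kcal/mol. The calculation on this reaction itself puts the barrier at 13.9 kcal/mol. Against the card's middle eight tenths this barrier lies inside the span. The estimate came out 1.3 kcal/mol too high, a miss smaller than the card's mean error of 2.2 kcal/mol. At the saddle point, C9-C5 spans 2.15 Å to 2.25 Å over the card's middle eight tenths, is estimated at 2.21 Å and calculated at 2.25 Å; N6-C2 spans 2.30 Å to 2.54 Å over the card's middle eight tenths, is estimated at 2.38 Å and calculated at 2.39 Å.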